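Which bonds have to be made and broken in `C[CH2:4][N:2]=O.N/[N:9]=[CH:8]/N>>C[CH2:4][N:9](N)[CH:8](N)[N:2]=O`? Read the labels across the arrow with me. N2-C8 forms, C4-N9 forms, C4-N2 breaks, and C8-N9 drops to a single bond. What does that mean for the groups? The ethyl group leaves N2 and ends up on N9, which keeps its amino group. N2, with its oxygen, ends up on C8, which keeps its own amino group. At the saddle point, the reacting atoms N2, C4, N9 and C8 form a ring of four atoms.

Where was that saddle point found? It and the minima on both sides were optimised at B3LYP-D3(BJ)/def2-SVP, and every other level you meet today is a single point on those geometries. So what is open? How high is the barrier to this exchange of partners? And how far does that number differ from one level to the next?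

Before any number, you need the convention: the level is B3LYP-D3(BJ)/def2-SVP in the gas phase and the energies are given in electronic energy, unless something else is named; a barrier is counted from the separated molecules. We take the shifts before the barriers.

Start with the level that keeps the basis set of the geometry's own level. What does going there do? Here the calculation finds that going from B3LYP-D3(BJ)/def2-SVP to B3LYP/def2-SVP//B3LYP-D3(BJ)/def2-SVP, in electronic energy in the gas phase, raises the barrier, counted from the separated molecules, by 7.1 kcal/mol. Now take a different functional and a different basis set. Computed for this saddle point, going from B3LYP-D3(BJ)/def2-SVP to M06-2X/def2-TZVP//B3LYP-D3(BJ)/def2-SVP, in electronic energy in the gas phase, raises the barrier, counted from the separated molecules, by 13.1 kcal/mol. The last level has the same basis set as the one before and another functional. For that one, the computed result is that going from B3LYP-D3(BJ)/def2-SVP to ωB97M-V/def2-TZVP//B3LYP-D3(BJ)/def2-SVP, in electronic energy in the gas phase, raises the barrier, counted from the separated molecules, by 12.9 kcal/mol.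

And the barriers themselves? Take them in the same order of levels, with the geometry's own level at the head of the line. In the calculation, with the saddle point and the minima on both sides kept as optimised at B3LYP-D3(BJ)/def2-SVP, the barrier in electronic energy above the separated molecules in the gas phase comes to 42.9 kcal/mol at B3LYP-D3(BJ)/def2-SVP, 50.0 kcal/mol at B3LYP/def2-SVP, 56.0 kcal/mol at M06-2X/def2-TZVP and 55.8 kcal/mol at ωB97M-V/def2-TZVP.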